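The question is which bonds change in the step `CN(C)C(=O)[C@@H:9](C)[CH2:5][O:4][C:1](C)=[O:3]>>C[C:1]([OH:3])=[O:4].CN(C)C(=O)[C:9](C)=[CH2:5]` and what barrier the calculation gives for it. The reactant `C[C:1](=[O:3])[O:4][CH2:5][C@H:9](C)C(=O)N(C)C` holds an acetate ester on a three-carbon chain that ends in a dimethylamide group. C9, next to the amide carbonyl, bears a methyl group, the hydrogen H9, the carbonyl carbon of the dimethylamide group and the methylene carbon C5; these are four different groups, so C9 is a stereocentre as drawn. C5 bears two hydrogens and the ester oxygen O4. O4 is bonded to the acyl carbon C1, which carries a methyl group and the doubly bonded oxygen O3. As drawn, from left to right, this step is an ester pyrolysis (syn elimination of an acid from a carboxylic or carbonic ester).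

Two bonds break and one forms. H9-C9 breaks and H9-O3 forms, so H9 passes from carbon to the carbonyl oxygen of the ester group. C5-O4 breaks, which parts the ester oxygen from the chain. C9-C5 rises to a double bond. O4-C1 rises to a double bond, and C1-O3 drops to a single bond. The methyl group on C9, the dimethylamide group and the methyl group on C1 take part in none of these changes. Two molecules result: acetic acid `C[C:1](=[O:4])[OH:3]`, in which O3 bears the former H9 and O4 is the carbonyl oxygen, and the alkene `[CH2:5]=[C:9](C)C(=O)N(C)C`, which ends in the methylene carbon C5 and has no stereocentre. At the saddle point the reacting atoms H9, O3, C1, O4, C5 and C9 form a ring of six atoms.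

Geometries from B3LYP-D3(BJ)/def2-SVP; on them electronic energies in the gas phase, barriers from the reactant at its lowest located minimum. This step's barrier is 48.6 kcal/mol at B3LYP-D3(BJ)/def2-SVP and 52.9 kcal/mol at ωB97M-V/def2-TZVP: it moves by +4.3 kcal/mol. In its class, 95 steps computed alike, the same change comes to +4.6 kcal/mol in the median and to between +3.4 kcal/mol and +6.2 kcal/mol in eight of ten: this step lies inside that span. In eight of ten or more of these steps the class's median, added to the barrier at B3LYP-D3(BJ)/def2-SVP, gave the barrier at ωB97M-V/def2-TZVP to within 1.6 kcal/mol: on a next step of the class computed alike allow for that much. For this step too the sum came within the allowance: 53.2 kcal/mol, 0.3 kcal/mol from its barrier at ωB97M-V/def2-TZVP; taken as it is, the barrier at B3LYP-D3(BJ)/def2-SVP misses that at ωB97M-V/def2-TZVP by 4.3 kcal/mol; this step is itself among the 95 steps counted.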